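What can be read off the drawings before any number is asked for? In `CCOC(=O)/[C:9]([CH:7]=[CH2:3])=[CH:5]/[CH:1]=[CH:10]\[CH3:6]>>CCOC(=O)[C:9](=[CH:7]/[CH3:3])/[CH:5]=[CH:1]\[CH:10]=[CH2:6]` an ethoxycarbonyl group sits on C9, and in `Fc1c(F)c(F)c(/[C:9]([CH:7]=[CH2:3])=[CH:5]/[CH:1]=[CH:10]\[CH3:6])c(F)c1F>>Fc1c(F)c(F)c([C:9](=[CH:7]/[CH3:3])/[CH:5]=[CH:1]\[CH:10]=[CH2:6])c(F)c1F` a pentafluorophenyl group sits on C9. The rest of both molecules is one chain of seven carbons, C6, C10, C1, C5, C9, C7, C3, ending in a methyl carbon at C6 and a methylene carbon at C3. H6 moves from one end to the other: H6-C6 breaks and H6-C3 forms. Along the chain, C10-C1, C5-C9 and C7-C3 drop to single bonds and C6-C10, C1-C5 and C9-C7 rise to double bonds. The group therefore stands on neither end of the chain. C9 has no bond that forms or breaks, and it is joined to C7, which is joined to C3.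

What should such a group do to the barrier? The forecaster reasoned that charge at the transition state would reside on the odd positions of the chain, and that these would include C9. It expected an acceptor on C9 to stabilize the transition state. The forecaster thought the ester group should stay roughly coplanar with the chain and should draw electron density from C9. The forecaster judged that the pentafluorophenyl group would be a modest pi-acceptor, and that its ortho fluorines would twist it out of the plane of C9. The forecaster expected the ethoxycarbonyl member to have the lower barrier. It reasoned that the gap should stay moderate because both groups would withdraw electrons and C9 would be no bond-forming end.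

The level is ωB97M-V/def2-TZVP//B3LYP-D3(BJ)/def2-SVP in the gas phase and the energies are given in electronic energy, unless something else is named; a barrier is counted from the reactant at its lowest located minimum. On the order of the two members, the blind forecast that the ethoxycarbonyl member would have the lower barrier holds: the barrier in electronic energy above the reactant at its lowest located minimum at ωB97M-V/def2-TZVP//B3LYP-D3(BJ)/def2-SVP in the gas phase for the pentafluorophenyl member, 28.4 kcal/mol, is higher than that for the ethoxycarbonyl member, 25.8 kcal/mol. And the gap itself? In the calculation, the barrier in electronic energy above the reactant at its lowest located minimum at ωB97M-V/def2-TZVP//B3LYP-D3(BJ)/def2-SVP in the gas phase of the pentafluorophenyl member lies 2.6 kcal/mol above that of the ethoxycarbonyl member. The blind forecast of 2.0 kcal/mol for the gap by which the ethoxycarbonyl member would lie below the other, both barriers taken in electronic energy above the reactant at its lowest located minimum at ωB97M-V/def2-TZVP//B3LYP-D3(BJ)/def2-SVP in the gas phase, came out 0.6 kcal/mol too small, which counts as a hit.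

A gap between barriers leaves open what happens at the saddle point, so the next thing to know is where H6 stands there. The bond orders are of Wiberg's kind, in the IAO basis, at B3LYP-D3(BJ)/def2-SVP. C3 is the chain end one atom away from C9. The bond to ask about is H6-C3, with H6-C6 beside it. How long are the two in each member? H6-C3 at the transition state of the ethoxycarbonyl member, 1.37 Å, and H6-C6, 1.37 Å, are about the same. H6-C3 at the transition state of the pentafluorophenyl member, 1.37 Å, and H6-C6, 1.37 Å, are about the same. And how far has each bond come? H6-C6 and H6-C3 are about equally far along at the transition state of the ethoxycarbonyl member, and at the transition state of the pentafluorophenyl member, H6-C6 and H6-C3 are about equally far along. Side by side, the two members are about the same in the H6-C3 distance, the H6-C6 distance, the share of its change in bond order that H6-C3 has made and the share of its change in bond order that H6-C6 has made, all at the transition state.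

Where on the path does the saddle point lie? In the calculation, the transition state is central in both members. Where does the step end? The reaction energy in electronic energy between the separate, relaxed molecules of the two sides at ωB97M-V/def2-TZVP//B3LYP-D3(BJ)/def2-SVP in the gas phase for the ethoxycarbonyl member, -2.1 kcal/mol, is lower than that for the pentafluorophenyl member, 0.6 kcal/mol.

And at the level of the geometries themselves? The barrier in electronic energy above the reactant at its lowest located minimum at B3LYP-D3(BJ)/def2-SVP in the gas phase for the pentafluorophenyl member, 22.5 kcal/mol, is higher than that for the ethoxycarbonyl member, 20.7 kcal/mol.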